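The question is how high the barrier of the step `CCO[C:4]1=[CH:1][C@H:3]([B:8](C)C)[CH:5]=[CH:7]1>>CCO[C:4]1=[CH:7][C@@H:5]([B:8](C)C)[CH:3]=[CH:1]1` stands, and from where that height is counted.

The ring of the reactant has five carbon atoms. The boron atom B8 of the dimethylboryl group sits on C3, which carries one hydrogen and has C1 and C5 as ring neighbours. The ethoxy group sits on C4, which is joined to C1 and C7. On the right-hand side B8 stands on C5. B8-C5 forms and B8-C3 breaks. C4-C1 and C5-C7 each drop to a single bond, and C3-C1 and C7-C4 each rise to a double bond.

The step drawn here, read from left to right, is a [1,5]-sigmatropic shift of a boryl group around a cyclopentadiene ring.

The two sides of this step are mirror images of one molecule, which a drawing without stereo marks does not show: the step is degenerate.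

The forecaster reasoned that a five-atom shift on one face of the ring was thermally allowed. It reasoned that the empty p orbital on boron would engage the pi system in a bridged arrangement as the old carbon-boron bond loosened. That arrangement should cost little bonding at the saddle point. The ethoxy group was thought to add pi density and to ease the passage slightly. The forecaster inferred that the product was the mirror-image form of the reactant. It reasoned that the two electronic energies would be identical and that the step would be thermoneutral.

For the numbers, energies are given in electronic energy at ωB97M-V/def2-TZVP//B3LYP-D3(BJ)/def2-SVP in the gas phase and a barrier is counted from the reactant at its lowest located minimum, unless something else is named. The calculation gives a 9.2 kcal/mol barrier above the reactant at its lowest located minimum, in electronic energy at ωB97M-V/def2-TZVP//B3LYP-D3(BJ)/def2-SVP in the gas phase. The blind forecast of 11.0 kcal/mol for the barrier in electronic energy above the reactant at its lowest located minimum at ωB97M-V/def2-TZVP//B3LYP-D3(BJ)/def2-SVP in the gas phase lies 1.8 kcal/mol over the calculated value and counts as a hit.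

A second starting point is the minimum at the reactant end of the path. That count yields a 6.7 kcal/mol barrier above the minimum at the reactant end of the path, in electronic energy at ωB97M-V/def2-TZVP//B3LYP-D3(BJ)/def2-SVP in the gas phase.

The same geometries can also be taken to other levels. With the saddle point and the minima on both sides kept as optimised at B3LYP-D3(BJ)/def2-SVP, the barrier in electronic energy above the reactant at its lowest located minimum in the gas phase comes to 8.9 kcal/mol at B3LYP-D3(BJ)/def2-SVP, 9.8 kcal/mol at B3LYP-D3(BJ)/def2-TZVP, 7.6 kcal/mol at PBE0-D3(BJ)/def2-TZVP and 9.2 kcal/mol at ωB97M-V/def2-TZVP. Two shifts show the step away from the level of the geometry. For the basis set, in electronic energy in the gas phase, the change from B3LYP-D3(BJ)/def2-SVP to B3LYP-D3(BJ)/def2-TZVP//B3LYP-D3(BJ)/def2-SVP moves the barrier, counted from the reactant at its lowest located minimum, by 0.9 kcal/mol: the two values count as about the same. With the functional changed as well, in electronic energy in the gas phase, the change from B3LYP-D3(BJ)/def2-SVP to PBE0-D3(BJ)/def2-TZVP//B3LYP-D3(BJ)/def2-SVP lowers the barrier, counted from the reactant at its lowest located minimum, by 1.3 kcal/mol.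

Continuum solvent comes last, with two models for each of two solvents. For the first solvent, going from the gas phase to a conductor-like polarizable continuum model of acetonitrile at B3LYP-D3(BJ)/def2-SVP, in electronic energy, moves the barrier, counted from the reactant at its lowest located minimum, by 0.4 kcal/mol: the two values count as about the same, and going from the gas phase to the SMD (solvation model based on density) continuum model of acetonitrile at B3LYP-D3(BJ)/def2-SVP, in electronic energy, moves the barrier, counted from the reactant at its lowest located minimum, by 0.3 kcal/mol: the two values count as about the same. For the second solvent, going from the gas phase to a conductor-like polarizable continuum model of toluene at B3LYP-D3(BJ)/def2-SVP, in electronic energy, moves the barrier, counted from the reactant at its lowest located minimum, by 0.2 kcal/mol: the two values count as about the same, and going from the gas phase to the SMD (solvation model based on density) continuum model of toluene at B3LYP-D3(BJ)/def2-SVP, in electronic energy, moves the barrier, counted from the reactant at its lowest located minimum, by 0.0 kcal/mol: the two values count as about the same.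

It remains to say where the step leads. The path shows a reaction energy that comes to 2.4 kcal/mol between the minima at the two ends of the path, in electronic energy at ωB97M-V/def2-TZVP//B3LYP-D3(BJ)/def2-SVP in the gas phase. The geometry's own level shows a reaction energy that comes to 2.1 kcal/mol between the minima at the two ends of the path, in electronic energy at B3LYP-D3(BJ)/def2-SVP in the gas phase. The step has a reaction energy that comes to 0.0 kcal/mol between the reactant and the product, each at its lowest located minimum, in electronic energy at ωB97M-V/def2-TZVP//B3LYP-D3(BJ)/def2-SVP in the gas phase. The blind forecast of 0.0 kcal/mol for the reaction energy in electronic energy between the reactant and the product, each at its lowest located minimum at ωB97M-V/def2-TZVP//B3LYP-D3(BJ)/def2-SVP in the gas phase is exactly the calculated value and counts as a hit.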